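`C[C@@:7]1(c2ccc(Br)cc2)[CH2:4][C:6](=O)[O:8]1`

Four bonds carry this step, C4-C6, C7-O8, C4-C7 and O8-C6, in the reaction as drawn: `C[C@@:7]1(c2ccc(Br)cc2)[CH2:4][C:6](=O)[O:8]1>>C[C:7](c1ccc(Br)cc1)=[CH2:4].O=[C:6]=[O:8]`. As drawn, from left to right, this step is a loss of carbon dioxide from a beta-lactone ([2+2] cycloreversion to an alkene). The starting material has one four-membered ring, closed through C7, C4, C6 and O8. C7 is a quaternary carbon and the one stereocentre of the molecule: it bears a methyl group and a para-bromophenyl group, and its two ring neighbours are C4 and O8. C4 is a ring methylene, with two hydrogens, a bond to C7 and a bond to C6. C6 is the carbonyl carbon of the lactone: it holds a doubly bonded oxygen outside the ring and a single bond to the ring oxygen O8. O8 is bonded to C6 on one side and to C7 on the other. The bromine sits para on the benzene ring, and neither the aryl group nor the methyl group has a bond on the list of changes. No hydrogen changes its place in the drawn reaction. Two ring bonds break: C4-C6, between the methylene and the carbonyl carbon, and C7-O8, between the quaternary carbon and the ring oxygen. These two bonds share no atom. Each of the other two ring bonds rises to a double bond: C4-C7 and O8-C6. The right-hand side holds two separate molecules. One is an alkene, with a terminal methylene C4 double-bonded to C7, which keeps its methyl and para-bromophenyl groups and is a stereocentre no more. The other is carbon dioxide, with C6 double-bonded to O8 and to the old carbonyl oxygen. Counted from the reactant at its lowest located minimum; in this class one molecule passes through the saddle point; all at B3LYP-D3(BJ)/def2-SVP in the gas phase, the geometries and harmonic frequencies too. Zero-point energy is what a molecule's vibrations keep at absolute zero; a barrier takes in its change from starting point to saddle point. The barrier goes from 30.7 kcal/mol in electronic energy to 28.6 kcal/mol with zero-point energy: by -2.1 kcal/mol. Over 170 counted reactions of the class: a median of -2.4 kcal/mol, -2.8 kcal/mol to -2.0 kcal/mol for four in five. Taking 2.4 kcal/mol off the electronic barrier of each of these reactions gave the one with zero-point energy to within 0.4 kcal/mol in at least four cases in five: the margin to keep. Here: 28.3 kcal/mol with the median correction, 28.6 kcal/mol by the calculation: 0.3 kcal/mol apart, inside the margin.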